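Two bonds have to be made in `Cl[C:3]#[N+:5][N-:7]c1ccccc1.C[C:2]#[CH:1]>>C[c:2]1[c:3](Cl)[n:5][n:7](-c2ccccc2)[cH:1]1`: C3-C2 and N7-C1, the two links that the right-hand side holds and the left-hand side lacks. The step drawn here, read from left to right, is a 1,3-dipolar cycloaddition of a nitrile imine to an alkyne.

On the left, C3 carries the chlorine atom and is joined by a triple bond to N5, which bears the formal positive charge. N5 is joined in turn to N7, which bears the formal negative charge and the phenyl group. In the other partner, C2 carries the methyl group, C1 carries a hydrogen atom, and a triple bond joins the two. C3 meets C2 and N7 meets C1, so a ring closes: C1, C2, C3, N5 and N7 make up the five-membered ring on the right. N5 takes part in neither new bond. In that ring the carbon with the methyl group stands next to the carbon with the chlorine atom, and C1 stands next to the nitrogen with the phenyl group. C3-N5 and C2-C1, drawn as triple bonds on the left, both stand in the ring on the right, and N5-N7 stands there as well. Every link drawn on the left persists on the right, so nothing has to break outright.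

The structures alone take the argument this far, and any number needs its conventions fixed. The bond orders are of Wiberg's kind, in the IAO basis and the charges are IAO charges. Unless something else is named, barriers are counted from the complex of the two partners and given in electronic energy, in the gas phase, at B3LYP-D3(BJ)/def2-SVP. The path runs in one stage.

Where on this path does the transition state lie? The transition state lies at 19% of the stretch of the path in which the bonds change. Judged by how far the bond changes have come at the transition state, 14% on average (under 40% early, over 60% late), the transition state is early; the per cent of the stretch says where it lies on the way, which is another measure.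

How high is the energy at the transition state, and how far apart do C3 and C2, and N7 and C1, stand there? 19% into the stretch of the path in which the bonds change, the electronic energy at B3LYP-D3(BJ)/def2-SVP in the gas phase stands at 7.4 kcal/mol above the complex of the two partners; C3-C2 is 2.37 Å long (bond order 0.19), N7-C1 is 2.49 Å long (0.16). For this saddle point the calculation gives a barrier of 7.4 kcal/mol above the complex of the two partners, in electronic energy at B3LYP-D3(BJ)/def2-SVP in the gas phase. Beside it stands a barrier of 10.2 kcal/mol above the complex of the two partners, in electronic energy at ωB97M-V/def2-TZVP//B3LYP-D3(BJ)/def2-SVP in the gas phase.

What do the pairs C3 with C2 and N7 with C1 look like once the saddle point lies behind them? 48% into the stretch of the path in which the bonds change, the electronic energy at B3LYP-D3(BJ)/def2-SVP in the gas phase stands at 7.0 kcal/mol below the complex of the two partners; C3-C2 is 1.92 Å long (bond order 0.66), N7-C1 is 2.18 Å long (0.51).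

At 48% of that stretch the path is not yet at its end: the energy there lies 100.5 kcal/mol above the minimum at the product end of the path. The step as a whole comes with a -107.5 kcal/mol reaction energy between the minima at the two ends of the path, in electronic energy at B3LYP-D3(BJ)/def2-SVP in the gas phase.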